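`N#Cc1cccc([C@H:5]2[CH:1]=[C:3](C(F)(F)F)[O:4]2)c1>>N#Cc1cccc(/[CH:5]=[CH:1]/[C:3](C(F)(F)F)=[O:4])c1`

`FC(F)(F)[C:3]1=[CH:1][C@@H:5](C2CC2)[O:4]1>>FC(F)(F)[C:3](/[CH:1]=[CH:5]/C1CC1)=[O:4]`

The two reactions shown share their class: either one, taken from left to right as drawn, is a four-electron ring opening of a 2H-oxete.

One thing differs between the two: the group on C5, a 3-cyanophenyl ring in the 3-cyanophenyl member and a cyclopropyl ring in the cyclopropyl member. Left-hand side: a four-membered ring of three carbons and one oxygen, with one double bond in it. Atom by atom, O4 is bonded to C3 and C5, C1 is bonded to C3 and C5, and the ring double bond is C3-C1. C3 carries the trifluoromethyl group, C1 a hydrogen, and C5 a hydrogen plus the varied group. Right-hand side: an open-chain ketone with a carbon-carbon double bond next to its carbonyl. Bond by bond: O4-C5 breaks, O4-C3 rises to a double bond, C1-C5 rises to a double bond, and C3-C1 drops to a single bond. Now the place of the varied group. On the left it is attached directly to C5, a ring atom and one end of the bond that breaks. On the right it is attached to that same C5, now an end of the new carbon-carbon double bond. So on both sides it sits on an atom whose bonds change. The cyano group of the 3-cyanophenyl member sits further off, meta on the phenyl ring to the carbon bonded to C5.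

Right-hand side less left-hand side, taken between the reactant and the product, each at its lowest located minimum: that is either member's reaction energy; only the medium changes; the reaction energies stay electronic and at B3LYP-D3(BJ)/def2-SVP; the four numbers rest on the structures optimised in the gas phase; a difference of 1.0 kcal/mol or less is too close to call; above that, the lower reaction energy is the more negative or less positive one.

In the gas phase, -32.1 kcal/mol is computed as the reaction energy of the 3-cyanophenyl member, -30.8 kcal/mol as that of the cyclopropyl member: a difference of 1.3 kcal/mol, and the 3-cyanophenyl member lies lower.

The 3-cyanophenyl member's reaction energy in a conductor-like polarizable continuum model of toluene amounts to -32.9 kcal/mol, the cyclopropyl member's to -31.5 kcal/mol; the difference comes to 1.4 kcal/mol, and the lower value belongs to the 3-cyanophenyl member.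

Run the cyclopropyl member's reaction forwards and the 3-cyanophenyl member's backwards, on paper: the energy of that exchange is the cyclopropyl member's reaction energy less the 3-cyanophenyl member's.

The step from the gas phase to the conductor-like model of toluene changes the reaction energy of the 3-cyanophenyl member by -0.8 kcal/mol and that of the cyclopropyl member by -0.7 kcal/mol; the difference was +1.3 kcal/mol and becomes +1.4 kcal/mol: a change of 0.1 kcal/mol.

In this class, where 368 pairs of 264 reactions are counted, 0.3 kcal/mol is the median size of a difference's change, 0.5 kcal/mol that of a reaction energy's shift; in eight pairs out of ten the change is 0.6 kcal/mol or less; a lower member can be named in the gas phase in 303 pairs: in the conductor-like model of toluene the same member is lower in 295, the other in none, and the call is too close in 8; this pair is part of that count.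

If a further pair from the class is to be judged, carry the difference in the gas phase over unchanged; eight times out of ten the difference in the conductor-like model of toluene lies within 0.6 kcal/mol of that; the ranking is kept in 295 of 303 ranked pairs; single reaction energies are shifted more, but less than twice as much: 0.5 kcal/mol against 0.3 kcal/mol in the median; whether the continuum model is right in itself, these counts do not say.

This pair's own difference changes by 0.1 kcal/mol between the two settings, within the rule's 0.6 kcal/mol; and the 3-cyanophenyl member keeps the lower reaction energy from the gas phase to the conductor-like model of toluene.

How often such an estimate holds was counted on some computed cases of the class; for further cases it may hold less often.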